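How far along its path does the saddle point of this step lie, and where does that place the step among others of its class?

At the reactant end of the path no bond has started to change, and both molecules have the structures drawn on the left of the reaction: `CN(C)C(=O)[N-:7]/[N+:4](C)=[N:1]/C.[CH:5]#[CH:6]>>CN(C)C(=O)[N:7]1[N:4](C)[N:1](C)[CH:5]=[CH:6]1`. As drawn, from left to right, this step is a 1,3-dipolar cycloaddition of an azimine to an alkyne.

The azimine `C/[N:1]=[N+:4](\C)[N-:7]C(=O)N(C)C` holds a chain of three nitrogen atoms, N1, N4 and N7. N4 is the central atom: it carries a positive formal charge and is joined to N1 by a double bond and to N7 by a single bond. N7, at one end of the chain, carries the negative formal charge. The alkyne `[CH:5]#[CH:6]` has two carbon atoms, C5 and C6, joined by a triple bond.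

Now the groups at these atoms. N1 bears a methyl group. N4 bears a methyl group as well, so methyl groups stand on two neighbouring nitrogen atoms of the chain. N7 bears a carbonyl group, and the carbonyl carbon in turn bears a dimethylamino group. C5 and C6 each bear one hydrogen and no other group.

The product `CN(C)C(=O)[N:7]1[CH:6]=[CH:5][N:1](C)[N:4]1C` shows which bonds change. N1-C5 forms between the terminal nitrogen with the methyl group and C5. N7-C6 forms between the nitrogen with the carbonyl group and C6. These two new bonds join the ends of the nitrogen chain to the two alkyne carbons, and the product holds a ring of five atoms: N7, N4, N1, C5 and C6. Its carbon-carbon double bond thus has one end on a nitrogen with a methyl group and the other on the nitrogen with the carbonyl group. N1-N4 drops to a single bond. C5-C6, a triple bond on the left, is a double bond in the ring. N4-N7 is drawn as a single bond on both sides. No bond is drawn as breaking, and the product carries no formal charge.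

Between the two ends lies the saddle point, where the reacting atoms form a ring of five atoms. The calculation followed the path from there down to both ends, and the question is how far the two forming bonds have come at that point.

Counted from the complex of the two partners, the energies are electronic, at B3LYP-D3(BJ)/def2-SVP in the gas phase; how far a bond has come is measured by the share made of its change in Wiberg bond order from end to end of the path. The barrier comes to 14.8 kcal/mol, the reaction energy to -46.1 kcal/mol. The saddle point has N1-C5 at 2.07 Å (bond order 0.38) and N7-C6 at 2.16 Å (bond order 0.32). At the saddle point the two forming bonds have come 33% of their way on the mean; its class, 158 steps computed alike, has a median of 30%, with eight of ten from 28% to 32%: this step lies at the upper edge of that span, within a point of its end. Cut in two at their median reaction energy, -51.5 kcal/mol, these steps stand so: the more downhill half has its saddle points at a median of 29%, the other half at 30%: within a point of each other: in this class the two halves do not part; this step is of the less downhill half. Three classes, computed alike and ordered by their median reaction energies, each with that median and, behind it, the median of how far the bonds have come at its saddle points: this step's class, 158 steps: -51.5 kcal/mol, 30%; a [2+2] cycloaddition of a ketene with an alkene to a cyclobutanone, 53 steps: -28.4 kcal/mol, 41%; a [2+2] cycloreversion of a beta-lactone to a ketene and a carbonyl compound, 143 steps: +25.4 kcal/mol, 62%. On a next step of this step's class allow for 2 points to either side of the class's median: eight of ten or more of its steps lie within that.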